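I look at the step as drawn: `C1C=C(C(C)C)[C@]2([C@H]1[C@:3]([NH2+:5]CCC)(OCC(F)(F)F)[O-:10])CCC(C=C2)=O.[c:11]1(=[O:7])cccc[nH:9]1>>[C@@H]1(CC=C(C(C)C)[C@]12C=CC(CC2)=O)[C@@:3]([OH:10])(OCC(F)(F)F)[NH:5]CCC.c1[n:9][c:11]([OH:7])ccc1`.

O10-H9 forms. H5-O7 forms. N5-H5 breaks. N9-H9 breaks. In the reactants H9 is bonded to N9 and H5 to N5. In the products the former H9 is bonded to O10 and the former H5 to O7. The pyridone gives up H9 on N9 and takes the former H5 on O7, so it carries one hydrogen on each side of the arrow. The substrate gives up H5 and takes H9.

The step is a proton relay via 2-pyridone that turns a zwitterionic tetrahedral adduct into the neutral one.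

What stands around the reacting atoms? C3 carries N5, O10, a trifluoroethoxy oxygen and a ring carbon. N5 bears a propyl group and a formal positive charge. O10 bears a formal negative charge. In the pyridone, N9 and C11 are ring neighbours, and O7 is double-bonded to C11. The ring system on C3 holds none of the four bonds.

I need reference lengths for the two bonds that break. The optimised structure has N5-H5 measuring 1.03 Å in the path's first minimum, beside N9-H9 at 1.05 Å at the start of the path.

Now the saddle point. Which of N5-H5 and N9-H9 is the longer there? N9-H9 at the transition state, 1.34 Å, is longer than N5-H5, 1.09 Å. And which of the two new bonds is the shorter? H5-O7 at the saddle, 1.53 Å, is longer than O10-H9, 1.16 Å. For comparison, the products carry O10-H9 at 0.99 Å at the product end and H5-O7 at 1.00 Å in the path's last minimum.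

Lengths alone leave me short of a full account, so I turn to the electrons. GFN2-xTB supplied the bond orders, of Wiberg's kind. Around H9 I read an N9-H9 bond order of 0.38 at the saddle and an O10-H9 bond order of 0.49. Around H5 I find an N5-H5 bond order of 0.72 and an H5-O7 bond order of 0.17.

What do C3-O10 and C3-N5 look like at the transition state? The calculation returns a C3-O10 bond order of 1.15 and a C3-N5 bond order of 0.82. And O7-C11 on the pyridone? The same structure gives an O7-C11 bond order of 1.39.

Now the energy. How high is the climb, and where does the step finish? For this, counting starts at the minimum on the reactant side, with gas-phase free energy (298 K and 1 atm, Grimme's treatment of low modes), except where stated; in that minimum the molecules form one complex. The source of energies and structures is a neural network potential, OrbMol v2. The climb comes out as a barrier of 1.7 kcal/mol. The balance of the step is a -2.9 kcal/mol reaction energy from the first minimum to the last, the products staying together as one complex. One starting conformer underlies the barrier. The potential mimics ωB97M-V in def2-TZVPD. The energy of the saddle point was lowered by three tenths of a kcal/mol, to match DFT on related steps.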